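Problem. The reaction is `C[NH:4][NH:7][OH:1]>>C/[N:4]=[NH+:7]\[O-:1].[H][H]`: the reactant `CNNO` gives `C/N=[NH+]\[O-]` and `[H][H]`. How high is the barrier of this step, and what is its reaction energy? The convention is this: barriers are counted from the reactant as the data set optimised it on its own; unless something else is named they are given in electronic energy, in the gas phase, at B3LYP-D3/TZVP. The energies are the RGD1 data set's own, at B3LYP-D3/TZVP; the set assigned the saddle point to this reaction with a trained classifier and reports no path followed from it at a DFT level; bond orders and charges are ours, at B3LYP-D3(BJ)/def2-SVP on the data set's geometries.

Solution. What has to be known before any energy can be named? To begin with, which bonds change. In the reactant H4 sits on N4, the nitrogen that also bears the methyl group, and H1 sits on O1. N7 stands between N4 and O1. In the products the two hydrogen atoms are bonded to each other. So N4-H4 breaks, O1-H1 breaks, and H1-H4 forms. N7-N4 rises to a double bond, and the drawing puts a positive formal charge on N7 and a negative one on O1.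

What shape must the saddle point have? H4, N4, N7, O1 and H1 close a ring of five atoms, so the two hydrogen atoms meet over a chain of three heavy atoms.

How high would one place such a saddle point from the structures alone? The forecaster reasoned that the five-atom ring should ease the orbital mismatch that burdens hydrogen loss from directly bonded neighbours. It reasoned that the hydroxyl hydrogen would be somewhat protic and that the hydrogen on N4 would become hydride-like. The forecaster argued that this polar character should bring the barrier down, and that the developing double bond between the nitrogen atoms should help as well. The calculation gives a 64.3 kcal/mol barrier in electronic energy at B3LYP-D3/TZVP in the gas phase (above the reactant as the data set optimised it on its own). On the height: the blind forecast of 48.0 kcal/mol for the barrier in electronic energy at B3LYP-D3/TZVP in the gas phase (above the reactant as the data set optimised it on its own) came out 16.3 kcal/mol too low.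

What does the other side of the step cost? The calculation gives a reaction energy of 20.2 kcal/mol in electronic energy at B3LYP-D3/TZVP in the gas phase (between the molecules of the two sides, each as the data set optimised it on its own). For the back reaction it gives a reverse barrier of 44.2 kcal/mol in electronic energy at B3LYP-D3/TZVP in the gas phase (above the separate products, each as the data set optimised it on its own).

How close are the two hydrogen atoms at the saddle point, and how stretched is the bond to oxygen? The forecaster expected the new bond between the hydrogen atoms to be close to its final length there. It expected the bond from oxygen to hydrogen to be clearly stretched. The saddle point shows lengths of 0.99 Å for H1-H4 and 1.54 Å for N4-H4 and 1.36 Å for O1-H1 at the transition state. On the new bond: the forecast of 1.00 Å for H1-H4 came out 0.01 Å too long, which counts as a hit. On the bond to oxygen: the forecast of 1.30 Å for O1-H1 came out 0.06 Å too short, which counts as a hit.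

Lengths alone do not say what share of its change each bond has made, and that question needs a definition: bond orders are Wiberg bond orders in the IAO basis and charges are IAO charges, at B3LYP-D3(BJ)/def2-SVP on the data set's geometries. On the new bond, H1-H4 has made 49% of its change in bond order at the transition state. On the two breaking bonds, N4-H4 has made 57% of its change in bond order, and O1-H1 has made 52% of its change in bond order. For the pair that shares H1, O1-H1 and H1-H4 are about equally far along at the transition state. Over the whole ring the calculation gives a synchronicity of 0.96 at the transition state, and the transition state is central.

Do the heavy-atom bonds show a change at the saddle point too? The calculation finds N7-N4 with a bond order of 1.34 at the transition state and N7-O1 with a bond order of 1.18.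

Is the polar picture of the two hydrogen atoms visible in the charges? The calculation puts a charge of 0.11 e on H1 and a charge of -0.04 e on H4.

Answer: a barrier of 64.3 kcal/mol in electronic energy at B3LYP-D3/TZVP in the gas phase (above the reactant as the data set optimised it on its own); a reaction energy of 20.2 kcal/mol in electronic energy at B3LYP-D3/TZVP in the gas phase (between the molecules of the two sides, each as the data set optimised it on its own).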